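`c1coc([C@@H:4]2[CH:2]=[CH:5][CH2:8][N:1]=[N:3]2)c1`

Notes on a ring that loses dinitrogen. C4 carries the furan ring, joined through the furan carbon next to oxygen, and one hydrogen. C8 is a methylene end with two hydrogens and no other group. C4 is bonded to N3 and C8 to N1, and N1 and N3 share the nitrogen-nitrogen double bond. C2 and C5 share the carbon-carbon double bond, with C2 next to C4 and C5 next to C8. The reactant `[CH:5]1=[CH:2][C@@H:4](c2ccco2)[N:3]=[N:1][CH2:8]1` is a six-membered ring holding both nitrogens. It ends up as the diene `[CH2:8]=[CH:5]/[CH:2]=[CH:4]\c1ccco1` and dinitrogen `[N:3]#[N:1]`. Reading the drawn structures across, C4-N3 and C8-N1 break. C4-C2 rises to a double bond, and so does C5-C8. N1-N3 rises to a triple bond, and C2-C5 drops to a single bond.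

From the structures alone, the two carbon ends should behave differently. The forecaster reasoned that radical or cationic character building at a stretching carbon-nitrogen bond should be stabilised at C4 by conjugation into the furan ring, and that nothing comparable would help C8. It concluded that C4-N3 should stretch first and that C8-N1 should lag. The forecaster pictured C4-N3 cleavage dominating the transition state. C8-N1 cleavage would finish in a distinct later phase, so the path would run in two stages through one saddle. The forecaster also expected a strongly exothermic step, since dinitrogen would leave and a conjugated diene would form. A step like that should have an early transition state that resembles the reactant. The forecaster argued that breaking carbon-nitrogen bonds should cost real energy before the new triple bond pays that back, and it guessed a figure for the barrier from that cost.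

Time to walk the path from the reactant end. For the energies, barriers are counted from the minimum at the reactant end of the path; unless something else is named they are given in electronic energy, in the gas phase, at B3LYP-D3(BJ)/def2-SVP. For the bonds, the charges are IAO charges and the bond orders are of Wiberg's kind, in the IAO basis. The things to watch are the two carbon-nitrogen bonds that break, each with its length and bond order, plus the energy at that spot.

Take a stop on the climb. In the calculation, at 24% of the stretch of the path in which the bonds change the electronic energy at B3LYP-D3(BJ)/def2-SVP in the gas phase is 7.4 kcal/mol above the minimum at the reactant end of the path, with C4-N3 at 1.93 Å (bond order 0.55), C8-N1 at 1.65 Å (0.75).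

Where does the transition state lie? The transition state comes at 28% of the stretch of the path in which the bonds change. The blind forecast that the transition state would be early holds: judged by how far the bond changes have come, the transition state is early.

How high is that saddle? The calculation gives a barrier in electronic energy above the minimum at the reactant end of the path at B3LYP-D3(BJ)/def2-SVP in the gas phase that comes to 7.6 kcal/mol. Beside it stands a barrier in electronic energy above the minimum at the reactant end of the path at ωB97M-V/def2-TZVP//B3LYP-D3(BJ)/def2-SVP in the gas phase that comes to 12.7 kcal/mol. The blind forecast of 33.0 kcal/mol for the barrier in electronic energy above the minimum at the reactant end of the path at B3LYP-D3(BJ)/def2-SVP in the gas phase was 25.4 kcal/mol too high.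

Next question: do the two carbon-nitrogen bonds change together or one after the other? C4-N3 reaches half of its change at 32% of the stretch of the path in which the bonds change; C8-N1 reaches half of its change at 42% of that stretch. The blind forecast that C4-N3 would change before C8-N1 along the path has the numbers leaning in its favour: they put C4-N3 ahead, though not by enough on every measure for a firm call.

The overall shape of the path comes next. The forecast that the path would run in two stages does not hold: the path runs in one stage.

Last stop: the product end, with the same two bonds to look at. At 95% of the stretch of the path in which the bonds change the electronic energy at B3LYP-D3(BJ)/def2-SVP in the gas phase is 23.3 kcal/mol below the minimum at the reactant end of the path, with C4-N3 at 2.52 Å (bond order 0.05), C8-N1 at 2.45 Å (0.06).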